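At the reactant end of the path two separate molecules face each other. One is `[CH-:8]=[NH2+:5]`, in which C8 carries a formal negative charge and a single hydrogen and is drawn with a double bond to the positively charged N5. The other is `[H]/N=[C:3](/ON)[NH:9]C`, whose central carbon C3 holds three heteroatom substituents: an imine nitrogen, an oxygen that bears an amino group, and the methylamino nitrogen N9. The product `[H]/N=[C:3](/ON)[CH:8]([NH:9]C)[NH2:5]` has C8 placed between C3 and N9. Reading the two drawings against each other gives the list of changes. C8-C3 forms. C8-N9 forms. N9-C3 breaks. C8-N5 is drawn double in the reactant and single in the product, so it drops to a single bond. The three atoms C8, C3 and N9 make up a ring of three atoms at the transition state.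

The drawings leave several matters open. Do the two new bonds to C8 develop side by side, or does one of them run in front of the other? Where on the path does the transition state lie? How high is the barrier, and how does it depend on the method?

Two conventions are needed for the walk along the path. For the energies, energies are given in electronic energy at B3LYP-D3(BJ)/def2-SVP in the gas phase, unless something else is named, and a barrier is counted from the complex of the two partners. For the bonding, the bond orders are of Wiberg's kind, in the IAO basis.

The place to look on the way up is the triangle itself: how close C8 has come to each of its two future neighbours, and what the bond joining those neighbours shows. The calculation gives the following state of the triangle: 24% into the stretch of the path in which the bonds change, the electronic energy at B3LYP-D3(BJ)/def2-SVP in the gas phase stands at 23.7 kcal/mol above the complex of the two partners; C8-C3 is 2.03 Å long (bond order 0.32), C8-N9 is 2.30 Å long (0.18), N9-C3 is 1.43 Å long (0.98).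

The location of the saddle point is the next question, and according to the calculation the transition state lies at 33% of the stretch of the path in which the bonds change. The calculation places there a 25.5 kcal/mol barrier in electronic energy above the complex of the two partners at B3LYP-D3(BJ)/def2-SVP in the gas phase. A single-point evaluation on the same geometry gives a 26.5 kcal/mol barrier in electronic energy above the complex of the two partners at ωB97M-V/def2-TZVP//B3LYP-D3(BJ)/def2-SVP in the gas phase.

The question of sequence among the bonds at C8 can now be taken up. For the two new bonds, the calculation finds that along the path C8-N9 lags behind C8-C3. For the new carbon-carbon bond and the bond that has to open, along the path N9-C3 lags behind C8-C3. The calculation also finds that the path runs in one stage.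

What remains is the product end, where the points of interest are the two bonds that C8 has acquired and the separation of N9 from C3. In the calculation, 100% into the stretch of the path in which the bonds change, the electronic energy at B3LYP-D3(BJ)/def2-SVP in the gas phase stands at -16.6 kcal/mol above the complex of the two partners; C8-C3 is 1.47 Å long (bond order 0.97), C8-N9 is 1.52 Å long (0.88), N9-C3 is 2.07 Å long (0.14).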